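A: Take the groups on the reacting atoms from the drawing: `O(S(=O)(O)=O)[C@H](C[CH:6]=[CH2:7])C[C@@H]1[C@@]2(C)CCCC([C@@H]2CC=C1C)(C)C.[C:9](c1ccc(cc1)F)#[N+:1][O-:3]>>C1C=C([C@@H]([C@@]2(C)CCCC(C)([C@@H]21)C)C[C@H](OS(O)(=O)=O)C[C@H:6]1[CH2:7][C:9](c2ccc(F)cc2)=[N:1][O:3]1)C`. C7 is a terminal methylene end, double-bonded to C6. C6 carries one hydrogen and a methylene group, and the next carbon along bears the sulfate group. Beyond that arm lie two fused six-membered rings. On the other partner, C9 carries the fluorophenyl ring, with fluorine opposite the point of attachment, and N1 links C9 to O3.

B: What has to change between the two drawings?

A: The drawing shows a cycloaddition of a nitrile oxide to a terminal alkene. C7-C9 and C6-O3 form. In the product C7-C6 is a single bond and C9-N1 a double bond. The new ring of the product holds five atoms.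

B: What would one expect from these structures?

A: The forecaster reasoned that the open terminal carbon C7 and the larger overlap at C9 would make C7-C9 the shorter contact at the transition state. It expected the alkyl substituent on C6 to lengthen C6-O3 further.

B: Would the sulfate group matter for the barrier?

A: The forecaster reasoned that the acidic sulfate hydroxyl would bind strongly to O3 in the reactants. It reasoned that much of this binding would be lost at the saddle point, because O3 must turn towards C6. It concluded that this loss would raise the barrier.

B: How long are the two contacts at the transition state?

A: The optimised structure shows 2.20 Å for C7-C9 and 2.26 Å for C6-O3 in the transition state. The guess of 2.22 Å for C7-C9 was 0.02 Å too long. Concerning the oxygen end, the guess of 2.42 Å for C6-O3 was 0.16 Å too long. Wiberg bond orders and charges are those of GFN2-xTB. The same structure has C7-C9 with a bond order of 0.26 in the transition structure and C6-O3 with a bond order of 0.19.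

B: Those are the forming bonds. What of the bonds inside the partners?

A: They stand as C7-C6 with a bond order of 1.70, C9-N1 with a bond order of 2.06 and N1-O3 with a bond order of 1.40.

B: And the other picture, the product?

A: There the calculation finds a C7-C9 length of 1.51 Å at the path's end and C6-O3 measuring 1.44 Å in the path's last minimum.

B: What is the barrier?

A: For the energies, the scale is gas-phase electronic energy, from the partners' complex. The neural network potential OrbMol v2 produced coordinates and energies. The potential was built to copy ωB97M-V with def2-TZVPD. A small network trained on like steps at the potential's target DFT level corrected geometries and energies alike. The climb comes out as a barrier of 22.0 kcal/mol. The blind guess of 16.0 kcal/mol for the barrier lay 6.0 kcal/mol too low. The barrier starts from one arrangement and conformer of the partners, and a lower one may exist.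

B: And the product side in energy?

A: This step has a reaction energy of -40.3 kcal/mol between the two end minima.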